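The question is how high the barrier of `C[CH:3](C)[C@@H:8](c1ccccc1)[O:4][CH:9]=[O:2]>>C[C:3](C)=[CH:8]c1ccccc1.[O:4]=[CH:9][OH:2]` stands, and what that number means. C8 carries the phenyl ring and the ester oxygen O4. Its neighbour C3 carries two methyl groups and the hydrogen H3. O4 is joined to C9, which also bears the carbonyl oxygen O2. H3-O2 forms while H3-C3 and C8-O4 break in the same step. C3-C8 rises to a double bond, O4-C9 rises to a double bond, and C9-O2 drops to a single bond. At the transition state the reacting atoms form a ring of six atoms. As drawn, from left to right, this step is an ester pyrolysis (syn elimination of an acid from a carboxylic or carbonic ester).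

From the structures one would expect two features to lower the barrier. The forecaster reasoned that the two methyl groups should stabilise the double bond developing at C3. The forecaster thought that partial positive charge at the benzylic C8 would spread into the phenyl ring. Against this, the ordered ring of the transition state should hold the barrier up. For the reaction energy, the forecaster assumed a fragmentation that would cost energy. Conjugation with the phenyl ring and trisubstitution of the alkene should reduce that cost.

Unless something else is named, barriers are counted from the reactant at its lowest located minimum and given in electronic energy, in the gas phase, at ωB97M-V/def2-TZVP//B3LYP-D3(BJ)/def2-SVP. The calculation gives a 52.5 kcal/mol barrier above the reactant at its lowest located minimum, in electronic energy at ωB97M-V/def2-TZVP//B3LYP-D3(BJ)/def2-SVP in the gas phase. The blind forecast of 40.0 kcal/mol for the barrier in electronic energy above the reactant at its lowest located minimum at ωB97M-V/def2-TZVP//B3LYP-D3(BJ)/def2-SVP in the gas phase came out 12.5 kcal/mol too low.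

The same saddle point can be quoted in other kinds of energy. Next in line stands a 47.9 kcal/mol barrier above the reactant at its lowest located minimum, in electronic energy with zero-point energy at ωB97M-V/def2-TZVP//B3LYP-D3(BJ)/def2-SVP in the gas phase. Thermal terms then lead to a 48.1 kcal/mol barrier above the reactant at its lowest located minimum, in enthalpy at ωB97M-V/def2-TZVP//B3LYP-D3(BJ)/def2-SVP in the gas phase. The next quantity is the one that fixes the rate of a step through the share of molecules that reach the saddle point at a given temperature. Its first value is a 48.4 kcal/mol barrier above the reactant at its lowest located minimum, in free energy (harmonic, 1 atm) at ωB97M-V/def2-TZVP//B3LYP-D3(BJ)/def2-SVP in the gas phase. Treating the low modes separately yields a 47.8 kcal/mol barrier above the reactant at its lowest located minimum, in free energy (low modes after Grimme, 1 atm) at ωB97M-V/def2-TZVP//B3LYP-D3(BJ)/def2-SVP in the gas phase. A change of standard state gives a 48.4 kcal/mol barrier above the reactant at its lowest located minimum, in free energy (harmonic, 1 M) at ωB97M-V/def2-TZVP//B3LYP-D3(BJ)/def2-SVP in the gas phase and a 47.8 kcal/mol barrier above the reactant at its lowest located minimum, in free energy (low modes after Grimme, 1 M) at ωB97M-V/def2-TZVP//B3LYP-D3(BJ)/def2-SVP in the gas phase.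

The count can also start elsewhere, and the calculation then has a 49.2 kcal/mol barrier above the minimum at the reactant end of the path, in electronic energy at ωB97M-V/def2-TZVP//B3LYP-D3(BJ)/def2-SVP in the gas phase.

The path ends with a reaction energy of 6.4 kcal/mol between the minima at the two ends of the path, in electronic energy at ωB97M-V/def2-TZVP//B3LYP-D3(BJ)/def2-SVP in the gas phase. Its companion figure is a reaction energy of 5.0 kcal/mol between the minima at the two ends of the path, in electronic energy at B3LYP-D3(BJ)/def2-SVP in the gas phase. The products, once apart, show a reaction energy of 16.0 kcal/mol between the separate, relaxed molecules of the two sides, in electronic energy at ωB97M-V/def2-TZVP//B3LYP-D3(BJ)/def2-SVP in the gas phase. The blind forecast of 8.0 kcal/mol for the reaction energy in electronic energy between the separate, relaxed molecules of the two sides at ωB97M-V/def2-TZVP//B3LYP-D3(BJ)/def2-SVP in the gas phase came out 8.0 kcal/mol too low.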